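In `C[C:5](=[CH2:6])[CH2:1][S@@:8](C)=[O:4]>>C[C:5]([CH2:6][O:4][S:8]C)=[CH2:1]`, a methyl group sits on S8 and an oxygen, O4, is drawn doubly bonded to the same sulfur; the third group on S8 is the methylene carbon C1. The sulfur is drawn with a defined configuration and is the one stereocentre of the molecule. C1 bears two hydrogens and links S8 to C5, an alkene carbon that carries a methyl group of its own and is doubly bonded to the methylene end C6, which also bears two hydrogens. The step drawn here, read from left to right, is a [2,3]-sigmatropic rearrangement of an allylic sulfoxide or selenoxide (the Mislow-Evans type).

Five atoms take part in the change: C1, C5, C6, O4 and S8. In the reactant they make an open chain that runs from O4 through S8, C1 and C5 to C6, with O4 and C6 at its two ends. Those two end atoms are joined in this step, as the new bond C6-O4 forms. At the other side of the chain, C1-S8 breaks. The drawn carbon-carbon double bond changes its place: C5-C1 rises to a double bond and C6-C5 drops to a single bond. S8-O4 drops to a single bond. At the saddle point the reacting atoms form a ring of five atoms. The product, `[CH2:1]=[C:5](C)[CH2:6][O:4][S:8]C`, is a sulfenate ester with a new carbon-oxygen bond and a new alkene: C6 bears O4, S8 holds its methyl group and O4 and is a stereocentre no more, and C1 is now the methylene end of the alkene. Geometries from B3LYP-D3(BJ)/def2-SVP; on them electronic energies in the gas phase, barriers from the reactant at its lowest located minimum. +0.7 kcal/mol: by so much this step's barrier moves from M06-2X/def2-TZVP, 28.0 kcal/mol, to ωB97M-V/def2-TZVP, 28.7 kcal/mol. The 63 steps of its class computed alike show +0.4 kcal/mol in the median for that change, eight of ten between -0.3 kcal/mol and +1.0 kcal/mol: this step lies inside that span. A small median move, +0.4 kcal/mol: what counts on a next step of this class computed alike is the allowance, 0.7 kcal/mol around the barrier at M06-2X/def2-TZVP with the median added: it held in eight of ten or more of these steps. For this step the sum is 28.4 kcal/mol and the barrier at ωB97M-V/def2-TZVP 28.7 kcal/mol: 0.3 kcal/mol apart, within the allowance; with nothing added the two barriers lie 0.7 kcal/mol apart; this step is itself among the 63 steps counted.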